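What sits on the reacting atoms? In `C=C[C:1]#[N+:5][O-:3].O=C/[CH:9]=[CH:6]/c1ccco1>>C=C[C:1]1=[N:5][O:3][C@@H:9](C=O)[C@@H:6]1c1ccco1`, C1 carries a vinyl group and is bonded to N5, which carries O3; N5 has a formal positive charge and O3 a formal negative one. On the other partner, C9 carries an aldehyde group and C6 carries a furan ring.

Which bonds change? The step drawn here, read from left to right, is a 1,3-dipolar cycloaddition of a nitrile oxide to an alkene. C1-C6 forms and O3-C9 forms, closing a ring of five atoms, C1-N5 drops from a triple to a double bond, and C6-C9 drops to a single bond.

What should such a step cost? The forecaster reasoned that the vinyl group should narrow the frontier orbital gap to the alkene. It reasoned that the aldehyde group should activate that alkene through conjugation. The forecaster judged that the furan and vinyl groups should take some of this back by the room they need. The forecaster argued that exchanging two pi bonds for two sigma bonds should release energy, and that the lost conjugation of the aldehyde and the furan ring with the alkene should trim that release.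

How high is the saddle point? Barriers are counted from the separated molecules; unless something else is named they are given in electronic energy, in the gas phase, at ωB97M-V/def2-TZVP//B3LYP-D3(BJ)/def2-SVP. The calculation finds a barrier in electronic energy above the separated molecules at ωB97M-V/def2-TZVP//B3LYP-D3(BJ)/def2-SVP in the gas phase that comes to 14.6 kcal/mol. On the height of this climb, the blind forecast of 12.5 kcal/mol for the barrier in electronic energy above the separated molecules at ωB97M-V/def2-TZVP//B3LYP-D3(BJ)/def2-SVP in the gas phase was 2.1 kcal/mol too low.

What happens when the kind of energy changes? Zero-point energy is the energy of vibration that remains in a molecule even in its lowest state. Its inclusion brings a barrier in electronic energy with zero-point energy above the separated molecules at ωB97M-V/def2-TZVP//B3LYP-D3(BJ)/def2-SVP in the gas phase that comes to 15.4 kcal/mol. Enthalpy is next, with a barrier in enthalpy above the separated molecules at ωB97M-V/def2-TZVP//B3LYP-D3(BJ)/def2-SVP in the gas phase that comes to 14.9 kcal/mol. Free energy then brings a barrier in free energy (harmonic, 1 atm) above the separated molecules at ωB97M-V/def2-TZVP//B3LYP-D3(BJ)/def2-SVP in the gas phase that comes to 28.0 kcal/mol. The treatment of the low modes yields a barrier in free energy (low modes after Grimme, 1 atm) above the separated molecules at ωB97M-V/def2-TZVP//B3LYP-D3(BJ)/def2-SVP in the gas phase that comes to 28.9 kcal/mol. The other standard state has a barrier in free energy (harmonic, 1 M) above the separated molecules at ωB97M-V/def2-TZVP//B3LYP-D3(BJ)/def2-SVP in the gas phase that comes to 26.1 kcal/mol and a barrier in free energy (low modes after Grimme, 1 M) above the separated molecules at ωB97M-V/def2-TZVP//B3LYP-D3(BJ)/def2-SVP in the gas phase that comes to 27.0 kcal/mol.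

What do other levels make of the same geometries? With the saddle point and the minima on both sides kept as optimised at B3LYP-D3(BJ)/def2-SVP, the barrier in electronic energy above the separated molecules in the gas phase comes to 10.3 kcal/mol at B3LYP-D3(BJ)/def2-SVP, 14.7 kcal/mol at B3LYP-D3(BJ)/def2-TZVP, 10.1 kcal/mol at PBE0-D3(BJ)/def2-SVP, 15.5 kcal/mol at ωB97X-D/6-311+G(d,p) and 14.6 kcal/mol at ωB97M-V/def2-TZVP. Measured against the level of the geometry, going from B3LYP-D3(BJ)/def2-SVP to B3LYP-D3(BJ)/def2-TZVP//B3LYP-D3(BJ)/def2-SVP, in electronic energy in the gas phase, raises the barrier, counted from the separated molecules, by 4.4 kcal/mol. The next comparison is this: going from B3LYP-D3(BJ)/def2-SVP to PBE0-D3(BJ)/def2-SVP//B3LYP-D3(BJ)/def2-SVP, in electronic energy in the gas phase, moves the barrier, counted from the separated molecules, by 0.2 kcal/mol, which counts as about the same. The last one runs the same way in form: going from B3LYP-D3(BJ)/def2-SVP to ωB97X-D/6-311+G(d,p)//B3LYP-D3(BJ)/def2-SVP, in electronic energy in the gas phase, raises the barrier, counted from the separated molecules, by 5.2 kcal/mol.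

What does a continuum medium do? With the first model, going from the gas phase to a conductor-like polarizable continuum model of acetonitrile at B3LYP-D3(BJ)/def2-SVP, in electronic energy, raises the barrier, counted from the separated molecules, by 3.0 kcal/mol. With the second model of that medium, going from the gas phase to the SMD (solvation model based on density) continuum model of acetonitrile at B3LYP-D3(BJ)/def2-SVP, in electronic energy, raises the barrier, counted from the separated molecules, by 3.1 kcal/mol. A second medium stands beside it, and there going from the gas phase to a conductor-like polarizable continuum model of toluene at B3LYP-D3(BJ)/def2-SVP, in electronic energy, raises the barrier, counted from the separated molecules, by 1.5 kcal/mol. Its other model completes the set: going from the gas phase to the SMD (solvation model based on density) continuum model of toluene at B3LYP-D3(BJ)/def2-SVP, in electronic energy, raises the barrier, counted from the separated molecules, by 2.6 kcal/mol.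

Where does the step lead? The path closes with a reaction energy in electronic energy between the minima at the two ends of the path at ωB97M-V/def2-TZVP//B3LYP-D3(BJ)/def2-SVP in the gas phase that comes to -37.2 kcal/mol. Beside it stands a reaction energy in electronic energy between the minima at the two ends of the path at B3LYP-D3(BJ)/def2-SVP in the gas phase that comes to -24.3 kcal/mol. The calculation also reports a reaction energy in electronic energy between the separate, relaxed molecules of the two sides at ωB97M-V/def2-TZVP//B3LYP-D3(BJ)/def2-SVP in the gas phase that comes to -42.4 kcal/mol. The blind forecast of -44.0 kcal/mol for the reaction energy in electronic energy between the separate, relaxed molecules of the two sides at ωB97M-V/def2-TZVP//B3LYP-D3(BJ)/def2-SVP in the gas phase was 1.6 kcal/mol too low, which counts as a hit.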